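One bond has to be made and one broken in `CC[C:1](=[O:7])/[CH:6]=[C:8](/C)[O:5][C:2](=O)N(C)C>>CC/[C:1]([O:7][C:2](=O)N(C)C)=[CH:6]/[C:8](C)=[O:5]`: O7-C2 forms and O5-C2 breaks. The reactant is an enol carbamate. Its enol oxygen O5 stands on C8 and carries C2, the carbon of a carbamoyl group whose other two substituents are a carbonyl oxygen and a dimethylamino group. C8 bears a methyl group and is double-bonded to C6, a carbon with one hydrogen. C6 is joined by a single bond to C1, a ketone carbon that bears an ethyl group and the carbonyl oxygen O7. C8, C6 and C1 form the three-carbon chain between O5 and O7. Along this chain the double bonds change places: C1-C6 rises to a double bond and C6-C8 drops to a single bond; O7-C1 drops to a single bond and C8-O5 rises to a double bond. The product is again an enol carbamate, now with O7 as its enol oxygen on C1, and with C8 as a ketone carbon. The numbers of 34 reactions of our own computing, each, as drawn, a 1,5-shift of an acyl group between the two oxygens of an enol ester of a 1,3-dicarbonyl compound, stand together on a card (a summary in numbers, counted over reactions of one class) of this reaction's class; these reactions all start from an enol ester, carbonate, thiocarbonate or carbamate formed at the acetyl group of a 1,3-diketone or the formyl group of a 3-oxoaldehyde. A barrier counts from the minimum at the reactant end of the path; all energies are electronic, at ωB97M-V/def2-TZVP//B3LYP-D3(BJ)/def2-SVP in the gas phase. With 14.8 kcal/mol as their median, eight of ten of the card's barriers fall between 13.8 kcal/mol and 17.5 kcal/mol. The card checks itself: one member is left out and estimated by the median of the rest, and so each in turn; the mean miss is 1.5 kcal/mol, and for 71% of the members the estimate comes within two kcal/mol. Without this reaction in the count the card's median, its estimate, is 14.8 kcal/mol. For this reaction the calculation gives a barrier of 23.0 kcal/mol. This barrier lies over the upper end of the span in which eight of ten of the card's barriers lie. The estimate came out 8.2 kcal/mol too low, a miss larger than the card's mean error of 1.5 kcal/mol. At the saddle point, for O7-C2 eight of ten of the card's reactions have 1.71 Å to 1.79 Å, the card estimates 1.75 Å, and the calculation gives 1.76 Å; for O5-C2 eight of ten of the card's reactions have 1.70 Å to 1.80 Å, the card estimates 1.76 Å, and the calculation gives 1.81 Å.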